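Look at the ring on the left of `C[c:6]1[n:3][n:8](-c2cccc(C3OCCO3)c2)[c:2](=O)[o:4]1>>C[C:6]#[N+:3][N-:8]c1cccc(C2OCCO2)c1.O=[C:2]=[O:4]`: a methyl group sits on C6, an aryl group with an acetal at its meta position sits on N8, and C2, the carbonyl carbon, lies between N8 and O4. The neighbours of C6 in the ring are N3 and O4. C6-O4 and N8-C2 break. C2 leaves with O4 and its carbonyl oxygen as carbon dioxide, and the other fragment is drawn with a triple bond from C6 to N3, a positive charge on N3 and a negative charge on N8.

As drawn, from left to right, this step is a loss of carbon dioxide from a 1,3,4-oxadiazol-2(3H)-one to a nitrile imine.

The forecaster reasoned that the aryl group on N8 would stabilise the new negative charge. It thought the carbonyl at C2 would need little reorganising on its way to carbon dioxide. It also argued that two strong ring bonds would have to stretch a long way before the fragments gained anything. The forecaster judged that carbon dioxide would fall short of paying for turning a closed ring into an open, reactive dipole. The forecaster concluded that the fragmentation would cost energy, with the barrier somewhat above that cost.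

So how high is the barrier? Unless something else is named, an energy here is an electronic energy at ωB97M-V/def2-TZVP on geometries from B3LYP-D3(BJ)/def2-SVP in the gas phase, and a barrier is counted from the reactant at its lowest located minimum. The calculation arrives at a 59.0 kcal/mol barrier in electronic energy above the reactant at its lowest located minimum at ωB97M-V/def2-TZVP//B3LYP-D3(BJ)/def2-SVP in the gas phase. The blind forecast of 40.0 kcal/mol for the barrier in electronic energy above the reactant at its lowest located minimum at ωB97M-V/def2-TZVP//B3LYP-D3(BJ)/def2-SVP in the gas phase lies 19.0 kcal/mol under the calculated value.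

That is the bare electronic figure. Zero-point energy is the vibrational energy a molecule keeps even at absolute zero. With it included, the step has a 55.5 kcal/mol barrier in electronic energy with zero-point energy above the reactant at its lowest located minimum at ωB97M-V/def2-TZVP//B3LYP-D3(BJ)/def2-SVP in the gas phase. Enthalpy comes next, with a 56.3 kcal/mol barrier in enthalpy above the reactant at its lowest located minimum at ωB97M-V/def2-TZVP//B3LYP-D3(BJ)/def2-SVP in the gas phase. Free energy brings a 54.9 kcal/mol barrier in free energy (harmonic, 1 atm) above the reactant at its lowest located minimum at ωB97M-V/def2-TZVP//B3LYP-D3(BJ)/def2-SVP in the gas phase. The low-mode treatment comes with a 54.9 kcal/mol barrier in free energy (low modes after Grimme, 1 atm) above the reactant at its lowest located minimum at ωB97M-V/def2-TZVP//B3LYP-D3(BJ)/def2-SVP in the gas phase. The standard state then brings a 54.9 kcal/mol barrier in free energy (harmonic, 1 M) above the reactant at its lowest located minimum at ωB97M-V/def2-TZVP//B3LYP-D3(BJ)/def2-SVP in the gas phase on the harmonic side and a 54.9 kcal/mol barrier in free energy (low modes after Grimme, 1 M) above the reactant at its lowest located minimum at ωB97M-V/def2-TZVP//B3LYP-D3(BJ)/def2-SVP in the gas phase on the low-mode side.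

Now keep the structures and change the method. With the saddle point and the minima on both sides kept as optimised at B3LYP-D3(BJ)/def2-SVP, the barrier in electronic energy above the reactant at its lowest located minimum in the gas phase comes to 53.8 kcal/mol at B3LYP-D3(BJ)/def2-SVP, 57.1 kcal/mol at M06-2X/6-311+G(d,p), 61.9 kcal/mol at M06-2X/6-31G(d), 56.8 kcal/mol at ωB97X-D/6-311+G(d,p) and 59.0 kcal/mol at ωB97M-V/def2-TZVP. Set against the geometry's own level, going from B3LYP-D3(BJ)/def2-SVP to M06-2X/6-311+G(d,p)//B3LYP-D3(BJ)/def2-SVP, in electronic energy in the gas phase, raises the barrier, counted from the reactant at its lowest located minimum, by 3.3 kcal/mol. Likewise, going from B3LYP-D3(BJ)/def2-SVP to M06-2X/6-31G(d)//B3LYP-D3(BJ)/def2-SVP, in electronic energy in the gas phase, raises the barrier, counted from the reactant at its lowest located minimum, by 8.1 kcal/mol. The third comparison is this: going from B3LYP-D3(BJ)/def2-SVP to ωB97X-D/6-311+G(d,p)//B3LYP-D3(BJ)/def2-SVP, in electronic energy in the gas phase, raises the barrier, counted from the reactant at its lowest located minimum, by 3.0 kcal/mol.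

Solvent comes last. For toluene, going from the gas phase to a conductor-like polarizable continuum model of toluene at B3LYP-D3(BJ)/def2-SVP, in electronic energy, lowers the barrier, counted from the reactant at its lowest located minimum, by 2.2 kcal/mol, and going from the gas phase to the SMD (solvation model based on density) continuum model of toluene at B3LYP-D3(BJ)/def2-SVP, in electronic energy, lowers the barrier, counted from the reactant at its lowest located minimum, by 1.8 kcal/mol. For acetonitrile, going from the gas phase to a conductor-like polarizable continuum model of acetonitrile at B3LYP-D3(BJ)/def2-SVP, in electronic energy, lowers the barrier, counted from the reactant at its lowest located minimum, by 4.4 kcal/mol, and going from the gas phase to the SMD (solvation model based on density) continuum model of acetonitrile at B3LYP-D3(BJ)/def2-SVP, in electronic energy, lowers the barrier, counted from the reactant at its lowest located minimum, by 3.9 kcal/mol.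

That leaves where the step leads. The path ends with a 44.0 kcal/mol reaction energy in electronic energy between the minima at the two ends of the path at ωB97M-V/def2-TZVP//B3LYP-D3(BJ)/def2-SVP in the gas phase. The geometry's own level has a 37.6 kcal/mol reaction energy in electronic energy between the minima at the two ends of the path at B3LYP-D3(BJ)/def2-SVP in the gas phase. The fragments show a 48.8 kcal/mol reaction energy in electronic energy between the separate, relaxed molecules of the two sides at ωB97M-V/def2-TZVP//B3LYP-D3(BJ)/def2-SVP in the gas phase. The blind forecast of 21.0 kcal/mol for the reaction energy in electronic energy between the separate, relaxed molecules of the two sides at ωB97M-V/def2-TZVP//B3LYP-D3(BJ)/def2-SVP in the gas phase lies 27.8 kcal/mol under the calculated value.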